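On the board we have `C/[N:4]=[C:6](\c1ccc(-c2cccnc2)cc1)[N:8]=[N+:9]=[N-:2]>>C[n:4]1[c:6](-c2ccc(-c3cccnc3)cc2)[n:8][n:9][n:2]1`, and we start with what sits on the reacting atoms. N4 bears the methyl group and stands double-bonded to C6. C6 bears a phenyl ring, which in turn carries a pyridine ring, and C6 is also joined to N8. N8 starts the azide chain, which runs through N9, with its formal plus charge, to N2, with its formal minus charge. So N4 and N2 are the two ends of a chain of five atoms, and N4-N2 is the new bond in the product. The product holds a five-membered ring of four nitrogens and one carbon, with the methyl group still on N4 and the phenyl ring still on C6.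

As drawn, from left to right, this step is an azide-tetrazole ring closure.

The saddle point and the minima on both sides are optimised at B3LYP-D3(BJ)/def2-SVP, and every other level we use today is a single point on those geometries. How high does the saddle point stand above the reactant? How far does that number differ from level to level? And what does the reaction release between its two sides? The level is B3LYP-D3(BJ)/def2-SVP in the gas phase and the energies are given in electronic energy, unless something else is named; a barrier is counted from the reactant at its lowest located minimum.

We begin with the dispersion term on its own. At B3LYP-D3(BJ)/def2-SVP, in electronic energy, the D3(BJ) dispersion term moves the barrier, counted from the reactant at its lowest located minimum, by 0.6 kcal/mol, which counts as about the same. Next comes the pair of levels that shares a functional and differs in basis set. In electronic energy in the gas phase, the change from B3LYP-D3(BJ)/def2-SVP to M06-2X/6-311+G(d,p)//B3LYP-D3(BJ)/def2-SVP raises the barrier, counted from the reactant at its lowest located minimum, by 2.6 kcal/mol. For the other member of that pair, in electronic energy in the gas phase, the change from B3LYP-D3(BJ)/def2-SVP to M06-2X/6-31G(d)//B3LYP-D3(BJ)/def2-SVP raises the barrier, counted from the reactant at its lowest located minimum, by 1.6 kcal/mol. Two further functionals remain on our list. In electronic energy in the gas phase, the change from B3LYP-D3(BJ)/def2-SVP to PBE0-D3(BJ)/def2-SVP//B3LYP-D3(BJ)/def2-SVP moves the barrier, counted from the reactant at its lowest located minimum, by 0.5 kcal/mol, which counts as about the same. And for the last one, in electronic energy in the gas phase, the change from B3LYP-D3(BJ)/def2-SVP to ωB97X-D/6-311+G(d,p)//B3LYP-D3(BJ)/def2-SVP raises the barrier, counted from the reactant at its lowest located minimum, by 1.2 kcal/mol.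

With the shifts written up, we put the barriers themselves beside them, in the same order of levels. With the saddle point and the minima on both sides kept as optimised at B3LYP-D3(BJ)/def2-SVP, the barrier in electronic energy above the reactant at its lowest located minimum in the gas phase comes to 13.0 kcal/mol at B3LYP-D3(BJ)/def2-SVP, 13.6 kcal/mol at B3LYP/def2-SVP, 15.6 kcal/mol at M06-2X/6-311+G(d,p), 14.6 kcal/mol at M06-2X/6-31G(d), 13.5 kcal/mol at PBE0-D3(BJ)/def2-SVP and 14.2 kcal/mol at ωB97X-D/6-311+G(d,p).

Now the reaction energies, and we keep to that order once again. The level of the geometry itself comes out with a -18.2 kcal/mol reaction energy in electronic energy between the separate, relaxed molecules of the two sides at B3LYP-D3(BJ)/def2-SVP in the gas phase. Beside it we write a -17.9 kcal/mol reaction energy in electronic energy between the separate, relaxed molecules of the two sides at B3LYP/def2-SVP//B3LYP-D3(BJ)/def2-SVP in the gas phase. The pair with the shared functional brings a -21.8 kcal/mol reaction energy in electronic energy between the separate, relaxed molecules of the two sides at M06-2X/6-311+G(d,p)//B3LYP-D3(BJ)/def2-SVP in the gas phase. Its partner brings a -24.7 kcal/mol reaction energy in electronic energy between the separate, relaxed molecules of the two sides at M06-2X/6-31G(d)//B3LYP-D3(BJ)/def2-SVP in the gas phase. Then we add a -23.0 kcal/mol reaction energy in electronic energy between the separate, relaxed molecules of the two sides at PBE0-D3(BJ)/def2-SVP//B3LYP-D3(BJ)/def2-SVP in the gas phase. The last line on our board is a -22.6 kcal/mol reaction energy in electronic energy between the separate, relaxed molecules of the two sides at ωB97X-D/6-311+G(d,p)//B3LYP-D3(BJ)/def2-SVP in the gas phase.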